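Right, eyes on the structures, please. Begin at the reactant end of the path, before any bond has started to change. Here is the step as drawn: `CCOC(=O)[C:6]1=[CH:7][CH2:9][C:2](=O)[O:3][C@H:5]1C>>CCOC(=O)/[C:6]([CH:7]=[CH2:9])=[CH:5]/C.O=[C:2]=[O:3]`.

As drawn, from left to right, this step is a retro-hetero-Diels-Alder loss of carbon dioxide from a 3,6-dihydro-2-pyranone to a diene.

What do you have on the left? One molecule, `CCOC(=O)[C:6]1=[CH:7][CH2:9][C:2](=O)[O:3][C@H:5]1C`, built on a six-membered ring. Walk round that ring with me: C6, C7, C9, C2, O3, C5, and back to C6. C6 and C7 share the one double bond of the ring. C9 is a methylene carbon, set between C7 and C2. C2 is a carbonyl carbon: it carries an oxygen outside the ring and is bonded to the ring oxygen, O3. O3 is bonded in turn to C5, and C5 is bonded back to C6.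

And on the right? Two molecules: the diene `C=C/C(=C\C)C(=O)OCC` and carbon dioxide, `O=C=O`.

Which bonds have to go? Two bonds break, C9-C2 and C5-O3. Those are the two links that hold C2 and O3 in the ring, and with both gone, that pair of atoms leaves as carbon dioxide, along with the oxygen that C2 already carried. No bond forms between atoms that were apart. Everything else is a change of order between atoms already bonded. C9-C7 rises to a double bond. C6-C5 rises to a double bond. O3-C2 rises to a double bond. C7-C6 drops to a single bond.

Now read the diene along its chain: C9, C7, C6, C5. C9 is a terminal methylene, double-bonded to C7. C7 is singly bonded to C6, and C6 is double-bonded to C5. The ring is gone, and the four carbons that stay behind form an open chain.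

What do the reacting atoms bear? C6 carries the ethyl ester group, in the reactant and in the diene alike, with the carbonyl carbon of that group bonded straight to C6. C5 carries the methyl group and one hydrogen, and it is a stereocentre as drawn in the reactant. C7 carries one hydrogen, C9 carries two, and C2 carries none. Look at where the two breaking bonds sit, then. C5-O3 starts from the carbon with the methyl group, next door to the carbon with the ester group. C9-C2 joins the ring methylene to the ring carbonyl carbon.

Energies are electronic, at B3LYP-D3(BJ)/def2-SVP in the gas phase, counted from the minimum at the reactant end of the path; how far a bond has come means the share made of its change in Wiberg bond order between the path's two ends. 42.6 kcal/mol is the barrier, +1.1 kcal/mol the reaction energy. At the saddle point C9-C2 measures 1.85 Å (bond order 0.54) and C5-O3 measures 2.17 Å (bond order 0.26). The 409 steps of its class, computed alike, have a median of 53% for how far the two breaking bonds have come at the saddle point, and eight of ten lie between 50% and 56%; here it is 58% on the mean: this step lies over the upper end of that span. Halved at the median of their reaction energies, -0.4 kcal/mol, these steps show a median of 53% at the saddle points of the half with the lower reaction energies and of 54% in the other half: within a point of each other: in this class the two halves do not part; this step is of the half with the higher reaction energies. Three classes, computed alike and ordered by their median reaction energies, each with that median and, behind it, the median of how far the bonds have come at its saddle points: 67 steps of the kind a diimide reduction of an alkyne: -89.5 kcal/mol, 15%; 54 steps of the kind a ring closure of an alpha-diazoimine to a 1,2,3-triazole: -22.4 kcal/mol, 20%; this step's own class, 409 steps: -0.4 kcal/mol, 53%. In 0 of every 100 steps of this step's class the bond that stands in C9-C2's place is further along at the saddle point than the one in C5-O3's, in 100 the other way round; in 0 the two are level or no call can be made; in this step C5-O3 is the further along. Eight of ten or more of the steps of this step's class keep within 3 points of its median; allow for as much on a next step of the class.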